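What sits around the atoms that can react? The reactant is `C[C:1](=O)[CH2:5]/[C:3](N)=[CH:8]/N`, and the same molecule with its oxygen labelled is `C[C:1](C/[C:3](N)=[CH:8]/N)=[O:2]`. C1 is a carbonyl carbon: it carries a methyl group, is doubly bonded to O2 and is singly bonded to the methylene carbon C5. C5 links C1 to C3. C3 is one end of a carbon-carbon double bond and bears an amino group. C8, the other end of that double bond, bears a second amino group and one hydrogen.

Which bonds does each channel change? Channel 1 is drawn as `C[C:1](=O)[CH2:5]/[C:3](N)=[CH:8]/N>>C[C:1](=O)[C:3]1(N)[CH:8](N)[CH2:5]1`. C1-C3 forms and C5-C8 forms, C5-C1 breaks, and C3-C8 drops to a single bond. In its product the acetyl group stands on C3, and C3, C5 and C8 make a three-membered ring. Channel 2 is drawn as `C[C:1](C/[C:3](N)=[CH:8]/N)=[O:2]>>C[C@:1]12C[C@@:3]1(N)[C@H:8](N)[O:2]2`. C1-C3 forms and C8-O2 forms, while C3-C8 and C1-O2 each drop to a single bond, and no bond breaks. Its product has a three-membered ring of C1, C3 and the methylene carbon, sharing the C1-C3 edge with a four-membered ring of C1, C3, C8 and O2. The new partner of C8 is C5 in channel 1 and O2 in channel 2. At each transition state the reacting atoms form a ring of four atoms.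

What would one expect from these structures alone? The forecaster reasoned that C8 would carry electron density raised by its own amino group and by the amino group on C3. It reasoned that the carbonyl oxygen would capture C8 in channel 2. The forecaster argued that such polarised partners would stabilise the transition state of that channel. For channel 1 the forecaster pictured an acetyl group that would have to migrate. It judged that the carbonyl carbon would hold partial bonds to two carbons. It judged that this shift would demand a highly distorted transition state. The forecaster thought that the amino groups would give small help, because the positive character steering the shift would sit on C5. The forecaster expected that channel 2 would have the lower barrier, and it guessed a size for the gap. Unless something else is named, an energy here is an electronic energy at B3LYP-D3/TZVP in the gas phase, and a barrier is counted from the reactant as the data set optimised it on its own. The energies are the RGD1 data set's own, at B3LYP-D3/TZVP; the set assigned each saddle point to its reaction with a trained classifier and reports no path followed from any of them at a DFT level; bond orders and charges are ours, at B3LYP-D3(BJ)/def2-SVP on the data set's geometries. On the two barriers: the blind forecast that channel 2 would have the lower barrier holds: the barrier in electronic energy at B3LYP-D3/TZVP in the gas phase (above the reactant as the data set optimised it on its own) on channel 1, 66.8 kcal/mol, is higher than that on channel 2, 59.3 kcal/mol. The blind forecast of 8.0 kcal/mol for the gap by which channel 2 would lie below the other, both barriers taken in electronic energy at B3LYP-D3/TZVP in the gas phase (above the reactant as the data set optimised it on its own), came out 0.5 kcal/mol too large, which counts as a hit.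

What does that leave for the two channels told here? The barrier in electronic energy at B3LYP-D3/TZVP in the gas phase (above the reactant as the data set optimised it on its own) of channel 2 lies 7.5 kcal/mol below that of channel 1. No winner is named among these channels: the data set holds further channels from this reactant that are not told here.

How far have the changing bonds come at each saddle point? Charges are IAO charges and bond orders are Wiberg bond orders in the IAO basis, at B3LYP-D3(BJ)/def2-SVP on the data set's geometries. Taking channel 1: the three forming and breaking bonds have made 44% of their change in bond order on average at the transition state of channel 1. Among those bonds, at the transition state of channel 1, C5-C8 is less advanced than C1-C3, and at the transition state of channel 1, C5-C8 is further along than C5-C1. Turning to channel 2: the two forming bonds have made 51% of their change in bond order on average at the transition state of channel 2. Between its two new bonds, at the transition state of channel 2, C8-O2 is less advanced than C1-C3.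

How even is the change across the bonds of each saddle point? The synchronicity at the transition state of channel 1, 0.61, is larger than that at the transition state of channel 2, 0.52.

Where does each saddle point stand between its reactant and its product? The transition state is central in both channels.

What charges stand on the three carbons that change their bonding in both channels? The calculation shows a charge of 0.29 e on C1 at the transition state of channel 1, beside a charge of 0.32 e on C1 at the transition state of channel 2. Next come a charge of 0.10 e on C3 at the transition state of channel 1 and a charge of -0.02 e on C3 at the transition state of channel 2. The third pair is a charge of 0.02 e on C8 at the transition state of channel 1 and a charge of 0.17 e on C8 at the transition state of channel 2.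

And the products? The reaction energy in electronic energy at B3LYP-D3/TZVP in the gas phase (between the molecules of the two sides, each as the data set optimised it on its own) on channel 2, 37.5 kcal/mol, is higher than that on channel 1, 12.5 kcal/mol.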